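`[CH:4]#[N+:6][S-:5].C[CH:7]=[O:3]>>C[C@@H:7]1[S:5][N:6]=[CH:4][O:3]1`

`FC(F)[C:4]#[N+:6][S-:5].C[CH:7]=[O:3]>>C[C@@H:7]1[S:5][N:6]=[C:4](C(F)F)[O:3]1`

Taken from left to right as drawn, the one reaction is a 1,3-dipolar cycloaddition of a nitrile sulfide to a carbonyl group and so is the other.

In the hydrogen member and the difluoromethyl member alike, the left-hand side holds the same aldehyde, whose carbonyl carbon C7 carries a methyl group and a double bond to O3, beside a nitrile sulfide: the chain C4, N6, S5, with a triple bond between C4 and N6, a positive formal charge on N6 and a negative one on S5. The right-hand side of each reaction is a single molecule, a neutral five-membered ring of O3, C4, N6, S5 and C7. Two bonds form, C4-O3 and S5-C7, and they close that ring. C4-N6 is a double bond on the right-hand side, and O3-C7 drops to a single bond. The one group that changes is the substituent on C4: a hydrogen atom in the hydrogen member, a difluoromethyl group in the difluoromethyl member. It stands directly on C4, an atom whose bonds change: on the left-hand side at the carbon end of the nitrile sulfide, on the right-hand side at the ring carbon between O3 and N6.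

The structures of reactants and products were optimised once, in the gas phase, and both media use them; neither the kind of energy nor the level changes: each number is an electronic reaction energy at B3LYP-D3(BJ)/def2-SVP; lower means further towards the negative; at 1.0 kcal/mol or less apart, two reaction energies are too close to call; right-hand side less left-hand side, taken between the separate, relaxed molecules of the two sides: that is either member's reaction energy. For the reaction energy in the gas phase the calculation returns -35.6 kcal/mol for the hydrogen member and -38.5 kcal/mol for the difluoromethyl member; the difference comes to 2.9 kcal/mol, and the lower value belongs to the difluoromethyl member. The reaction energies in a conductor-like polarizable continuum model of toluene are -33.5 kcal/mol (the hydrogen member) and -37.0 kcal/mol (the difluoromethyl member): the difluoromethyl member is lower in reaction energy by 3.5 kcal/mol. On paper, the difluoromethyl member's reaction forwards and the hydrogen member's backwards add up to an exchange, whose energy is the difluoromethyl member's reaction energy less the hydrogen member's. From the gas phase to the conductor-like model of toluene, +2.1 kcal/mol is the shift of the hydrogen member's reaction energy and +1.5 kcal/mol that of the difluoromethyl member's; the difference reads -2.9 kcal/mol in the gas phase and -3.5 kcal/mol in the conductor-like model of toluene and so changes by 0.6 kcal/mol. For this class the count runs over 38 pairs, which draw on 36 reactions: one reaction energy shifts by 2.4 kcal/mol and a pair's difference by 0.9 kcal/mol (median sizes); in eight pairs out of ten the difference changes by 1.4 kcal/mol at most; a lower member is named in the gas phase in 31 pairs; in the conductor-like model of toluene that member stays lower in 29, gives way in none, and the call is too close in 2; that count includes this pair. For a pair of the class that was not counted, the difference in the conductor-like model of toluene can be put equal to the one in the gas phase, a rule that is off by 1.4 kcal/mol or less eight times out of ten; in 29 of the 31 ranked pairs the lower member stays the same; for a single reaction energy the median shift is 2.4 kcal/mol, two times the difference's 0.9 kcal/mol or more; what is measured is the change of medium, not the error of the continuum model. Carried over unchanged, this pair's difference would be off by 0.6 kcal/mol, within the 1.4 kcal/mol allowed; and the difluoromethyl member keeps the lower reaction energy from the gas phase to the conductor-like model of toluene.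

How often such an estimate holds was counted on some computed cases of the class; for further cases it may hold less often.

B3LYP-D3(BJ)/def2-SVP puts the gas-phase reaction energies too high: on the same geometries ωB97M-V/def2-TZVP gives -42.4 kcal/mol for the hydrogen member and -47.2 kcal/mol for the difluoromethyl member.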